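Notes to self, starting from what the drawings show. The carbonyl partner is `NN[CH:7]=[O:3]`: the carbonyl carbon C7 carries one hydrogen, the doubly bonded oxygen O3 and a hydrazine group attached through nitrogen. The other partner is `N/[CH:8]=[CH:4]\[NH2:6]`: a carbon-carbon double bond C4-C8 with an amino group on each carbon, both on the same side. The amino nitrogen on C4 is N6, and H6 is one of its hydrogens. The amino group on C8 takes no part in the bond changes.

The whole step with labels is `NN[CH:7]=[O:3].N/[CH:8]=[CH:4]\[NH2:6]>>[H]/[N:6]=[CH:4]/[CH:8](N)[CH:7](NN)[OH:3]`. C7-C8 forms. O3-H6 forms. N6-H6 breaks. In the drawings C4-C8 drops to a single bond, N6-C4 rises to a double bond, and C7-O3 drops to a single bond. The product `[H]/[N:6]=[CH:4]/[CH:8](N)[CH:7]([OH:3])NN` has an imine at one end and a carbon bearing hydroxyl and hydrazine groups at the other. The reacting atoms C7, O3, H6, N6, C4 and C8 make a ring of six in the transition state.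

What would one guess from the structures alone? The forecaster reasoned that the two amino groups should make C8 strongly nucleophilic, so that the carbon-carbon bond would change before the hydrogen leaves N6. The forecaster thought that charge building on O3 and N6 would then make the hydrogen shift easy, and it expected that shift to come on the far side of the saddle. The forecaster pictured a path in two stages through a single saddle, with a transition state that would be central. On the height, the forecaster argued that the carbonyl next to nitrogen should be a poor electrophile, and it reasoned that the diamino alkene would have to give up its conjugation.

Conventions before any numbers: bond orders are Wiberg bond orders in the IAO basis and charges are IAO charges, and what follows is electronic energy at B3LYP-D3(BJ)/def2-SVP in the gas phase wherever nothing else is named, with each barrier counted from the complex of the two partners.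

Where do the atoms stand at the reactant end of the stretch? The thing to look at is the gap between the two carbons and where H6 sits between its two neighbours: at 2% of the stretch of the path in which the bonds change the electronic energy at B3LYP-D3(BJ)/def2-SVP in the gas phase is 10.3 kcal/mol above the complex of the two partners, with C7-C8 at 2.60 Å (bond order 0.04), O3-H6 at 1.74 Å (0.08), N6-H6 at 1.03 Å (0.82).

Next question: where is the top, and how high is it? According to the calculation, the transition state lies at 51% of the stretch of the path in which the bonds change. The climb there comes out as a barrier of 38.5 kcal/mol in electronic energy above the complex of the two partners at B3LYP-D3(BJ)/def2-SVP in the gas phase. A single-point energy on the same geometry gives a barrier of 40.8 kcal/mol in electronic energy above the complex of the two partners at ωB97M-V/def2-TZVP//B3LYP-D3(BJ)/def2-SVP in the gas phase. On the height: the blind forecast of 24.0 kcal/mol for the barrier in electronic energy above the complex of the two partners at B3LYP-D3(BJ)/def2-SVP in the gas phase came out 14.5 kcal/mol too low. On the character of the saddle: the blind forecast that the transition state would be central does not hold: judged by how far the bond changes have come, the transition state is late.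

How do the two bonds to H6 relate to each other? The calculation finds that along the path N6-H6 and O3-H6 change together. At the saddle itself, at the transition state, N6-H6 is further along than C7-C8. On the sequence: the blind forecast that C7-C8 would change before N6-H6 along the path has the result at the saddle leaning against it: N6-H6 is ahead there, though not by enough on every measure for a firm call. On the shape of the path: the forecast that the path would run in two stages does not hold: the path runs in one stage.

Finally the product end, where the same three contacts are worth checking again: at 98% of the stretch of the path in which the bonds change the electronic energy at B3LYP-D3(BJ)/def2-SVP in the gas phase is 24.0 kcal/mol above the complex of the two partners, with C7-C8 at 1.67 Å (bond order 0.84), O3-H6 at 0.98 Å (0.76), N6-H6 at 1.77 Å (0.11).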